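Start with what sits on the reacting atoms in `COC[N:4]=[N+:9]=[N-:3].N#Cc1cccc([C:8]#[CH:1])c1>>COC[n:4]1[n:9][n:3][c:8](-c2cccc(C#N)c2)[cH:1]1`. On the azide side, N4 carries a methoxymethyl group, and N3 at the other end carries no group at all. N9 sits between them with the formal plus charge, and N3 holds the formal minus charge. On the alkyne side, C1 is the terminal carbon and keeps just its hydrogen, while C8 carries a benzene ring with a cyano group in the meta position. Neither the cyano group nor the methoxy oxygen is touched in the drawn change. As drawn, from left to right, this step is a 1,3-dipolar cycloaddition of an azide to an alkyne.

The azide brings its two end nitrogens, N4 and N3, and the alkyne brings C1 and C8. Those four atoms are what I watch from here on. Two bonds form in the drawing, N4-C1 and N3-C8. Read that through: the methoxymethyl group stays on N4, the benzene ring stays on C8, and C1 with its hydrogen lies between those two atoms. N3 ends up next to C8, and N9 remains the middle nitrogen. The drawn product holds a five-membered ring of three nitrogens and two carbons, and it carries no formal charges. For anyone planning around this reaction, that is the bookkeeping; what the drawing leaves open is the cost and the state of the bonds at the top of the climb.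

Two notes on terms. The setting, unless another is named: electronic energy, B3LYP-D3(BJ)/def2-SVP, the gas phase, with a barrier measured from the complex of the two partners. Bond orders are Wiberg bond orders in the IAO basis. The path has a single stage.

Where does the transition state lie? The transition state lies at 31% of the stretch of the path in which the bonds change. How high does it stand? The calculation gives a barrier of 20.4 kcal/mol at B3LYP-D3(BJ)/def2-SVP in the gas phase, in electronic energy, above the complex of the two partners. Beside it, the calculation places a barrier of 24.1 kcal/mol at ωB97M-V/def2-TZVP//B3LYP-D3(BJ)/def2-SVP in the gas phase, in electronic energy, above the complex of the two partners. And how far have the bond changes come there? Judged by how far the bond changes have come at the transition state, 22% on average (under 40% early, over 60% late), the transition state is early; the per cent of the stretch says where it lies on the way, which is another measure.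

Now put a ruler on N4-C1 and N3-C8. 31% of the way along the stretch of the path in which the bonds change, the electronic energy at B3LYP-D3(BJ)/def2-SVP in the gas phase lies 20.4 kcal/mol above the complex of the two partners; N4-C1 measures 2.13 Å (bond order 0.30), N3-C8 measures 2.27 Å (0.26).

Then the ruler on N4-C1 and N3-C8 again. 97% of the way along that stretch, the energy lies at -48.0 kcal/mol; N4-C1 measures 1.43 Å (bond order 1.18), N3-C8 measures 1.46 Å (1.19).

From the point at 97% of that stretch the energy has 19.6 kcal/mol yet to fall to the minimum at the product end of the path. For the whole step, the calculation finds a -67.6 kcal/mol reaction energy at B3LYP-D3(BJ)/def2-SVP in the gas phase, in electronic energy, between the minima at the two ends of the path.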